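In the alkyne `Brc1ccc(C[C:7]#[CH:3])cc1`, the triple bond C7-C3 ends at C3 in a hydrogen, and C7 bears a methylene group that links it to a bromophenyl ring, with the bromine para to that methylene. In the sulfenic acid `C[S:5][OH:2]`, S5 bears a methyl group and O2, and O2 bears H2. The product drawn on the right is `C[S@:5](/[CH:3]=[CH:7]/Cc1ccc(Br)cc1)=[O:2]`. As drawn, from left to right, this step is a syn addition of a sulfenic acid to an alkyne over five centres, giving the vinyl sulfoxide. On the product side two bonds are new: C7-H2 and C3-S5. O2-H2 is gone: H2 passes from O2 to C7, the alkyne carbon bearing the methylene group, while S5 joins the terminal carbon C3. C7-C3, a triple bond on the left, stands as a double bond on the right. C3 there bears S5 and its own hydrogen, and C7 bears the former H2 and the methylene group. The drawing places S5 and H2 cis across that double bond, and S5 trans to the methylene group. The sulfur-oxygen bond, single in the sulfenic acid, is drawn double in the product, where O2 carries no hydrogen. S5 now bears the methyl group, O2 and C3, and is drawn as a stereocentre with one defined configuration. All energies are electronic energies in the gas phase; one set of geometries, optimised at B3LYP-D3(BJ)/def2-SVP, serves both levels; by reaction energy is meant the difference between the separate, relaxed molecules of the two sides. At M06-2X/def2-TZVP this step's reaction energy is -29.7 kcal/mol; at ωB97M-V/def2-TZVP it is -32.6 kcal/mol; that is a shift of -2.9 kcal/mol. In this class, with 289 steps counted, the median shift is -2.9 kcal/mol, with eight of ten between -3.4 kcal/mol and -2.6 kcal/mol; this step, one of those counted, lies inside that span. On a further step of the class, the estimate of the reaction energy at ωB97M-V/def2-TZVP is the value at M06-2X/def2-TZVP less 2.9 kcal/mol, with a margin of 0.5 kcal/mol, as far as that span reaches from the median; what the margin covers is the shift's spread among the counted steps, not the error of either level. On this step -29.7 kcal/mol less 2.9 kcal/mol gives -32.6 kcal/mol, which is the value computed at ωB97M-V/def2-TZVP to the tenth.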